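The question is how high the barrier is and what the transition state looks like for the step `C[B:2](C1CCCC1)[CH2:8][C:7]#[N:6]>>C[B:2](C1CCCC1)[N:6]=[C:7]=[CH2:8]`.

On seeing the structures the forecaster reasoned that the empty p orbital on boron would be what engages the nitrile. As drawn, from left to right, this step is a 1,3 shift of boron from carbon to nitrogen in alpha-boryl nitriles. In `C[B:2]([CH2:8][C:7]#[N:6])C1CCCC1` boron B2 carries a methyl group, a cyclopentyl group and the methylene carbon C8. C8 is joined to the cyano carbon C7, and C7 is tied to N6 by a triple bond. In `[CH2:8]=[C:7]=[N:6][B:2](C)C1CCCC1` B2 holds N6 in place of C8, and C7 stands between two double bonds, one to C8 and one to N6. As drawn, B2-N6 forms, B2-C8 breaks and C8-C7 rises to a double bond.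

The forecaster pictured B2 swinging toward N6 through a cyclic arrangement of B2, C8, C7 and N6. It reasoned that the p orbital would engage the pi system of the nitrile while the old bond to carbon stretched. It argued that the methyl and cyclopentyl groups would neither feed electrons into that orbital nor block the nitrogen badly. Boron should therefore stay electrophilic and the step should stay open. The forecaster argued that the cyano group would make the step feasible. It expected the lone pair and pi density of the nitrogen to be captured by boron. The forecaster reasoned that the new bond to nitrogen would be stronger than the bond lost from carbon. It expected that gain to offset the cost of turning a nitrile into a less stable ketenimine. The forecaster inferred a figure for the barrier from this balance.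

At the transition state the old bond to carbon should be stretched but unbroken. The new bond to nitrogen should still be long, since the nitrogen would have to bend and rehybridise. It guessed a figure for each of these two lengths. The forecaster concluded that both bonds would be partly developed and that the reaction would be roughly balanced in energy. It judged that the transition state should lie near the middle of the path.

Now the calculation. Unless something else is named, an energy here is a free energy (harmonic, 1 atm) at ωB97M-V/def2-TZVP on geometries from B3LYP-D3(BJ)/def2-SVP in the gas phase and a barrier is counted from the minimum at the reactant end of the path. The saddle point on this path has a single imaginary frequency of 271i cm-1. Over it the calculation gives a barrier of 28.1 kcal/mol at ωB97M-V/def2-TZVP//B3LYP-D3(BJ)/def2-SVP in the gas phase, in free energy (harmonic, 1 atm), above the minimum at the reactant end of the path. The blind forecast of 18.0 kcal/mol for the barrier in free energy (harmonic, 1 atm) above the minimum at the reactant end of the path at ωB97M-V/def2-TZVP//B3LYP-D3(BJ)/def2-SVP in the gas phase was 10.1 kcal/mol too low.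

The geometry comes next, beginning with the bond that breaks. The optimised reactant has B2-C8 at 1.60 Å at the reactant end of the path. The optimised transition state has B2-C8 at 2.12 Å at the transition state. The forecast of 1.80 Å for B2-C8 was 0.32 Å too short.

The bond that forms is the second length to settle. Its value in the same structure is B2-N6 at 1.69 Å. The forecast of 1.90 Å for B2-N6 was 0.21 Å too long. The computed product has B2-N6 at 1.40 Å at the product end of the path.

What remains is the electronic look of the saddle point. The bond orders are of Wiberg's kind, in the IAO basis and the charges are IAO charges, at B3LYP-D3(BJ)/def2-SVP. The two bonds to boron show a B2-N6 bond order of 0.61 at the transition state and a B2-C8 bond order of 0.41. The carbon chain and the cyano unit show a C8-C7 bond order of 1.41 and a C7-N6 bond order of 2.19. Boron itself goes from B2 with a charge of 0.35 e at the reactant end of the path to B2 with a charge of 0.34 e at the transition state. The methylene carbon goes from C8 with a charge of -0.42 e at the reactant end of the path to C8 with a charge of -0.37 e at the transition state. The nitrogen goes from N6 with a charge of -0.26 e at the reactant end of the path to N6 with a charge of -0.26 e at the transition state.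

The imaginary mode divides its motion between the two bonds to boron: B2-C8 makes up 79% of the stretching of the two forming and breaking bonds in the imaginary mode, and B2-N6 makes up 21% of the stretching of the two forming and breaking bonds in the imaginary mode. On the scale of bond order, B2-N6 has made 48% of its change in bond order at the transition state, and B2-C8 has made 65% of its change in bond order. The two forming and breaking bonds have made 56% of their change in bond order on average. Along the path the bonds change in one stage. The blind forecast that the transition state would be central holds: the transition state is central.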